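Trust the drawing before anything else: `C[Si](C)(C)C/[CH:5]=[CH:2]/[CH2:8][S:6][C:3]#[N:9]>>C[Si](C)(C)C[C@@H:5]([CH:2]=[CH2:8])[N:9]=[C:3]=[S:6]`. C5 is an alkene carbon bonded to C2, and it bears a methylene that carries the trimethylsilyl group. C8 is a methylene joined to C2 and to S6. S6 bears the cyano group, with C3 triple-bonded to N9. On the right, N9 sits on C5, C2 and C8 make up a vinyl group on C5, and S6 is the terminal atom of the isothiocyanate group. So N9-C5 forms and S6-C8 breaks, while C2-C5 drops to a single bond, C3-N9 drops to a double bond, and C8-C2 and C3-S6 rise to double bonds. As drawn, from left to right, this step is a [3,3]-sigmatropic rearrangement of an allylic cyanate or thiocyanate to an isocyanate or isothiocyanate.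

What could be claimed from this drawing alone? The forecaster reasoned that one cyclic arrangement of C5, C2, C8, S6, C3 and N9 would give one transition state and no intermediate, so that the path would run in one stage. It pictured a transition state with allyl-cation and thiocyanate-anion character. The thiocyanate unit should be a good leaving group and a fair nucleophile at nitrogen, so S6-C8 should break ahead of the formation of N9-C5. The forecaster judged that the isothiocyanate should be the more stable side. It concluded that the transition state should lie near the middle of the path. The silicon one carbon removed from C5 should stabilise positive charge there and should lower the barrier below that of a plain allylic thiocyanate.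

Those are claims, and claims need testing. Unless something else is named, barriers are counted from the minimum at the reactant end of the path and given in electronic energy, in the gas phase, at B3LYP-D3(BJ)/def2-SVP. By bond order is meant the Wiberg bond order in the IAO basis.

How far is N9 from C5 on the climb, and what is left of S6-C8? The point at 24% of the stretch of the path in which the bonds change has an electronic energy at B3LYP-D3(BJ)/def2-SVP in the gas phase of 11.3 kcal/mol above the minimum at the reactant end of the path, with 2.55 Å for N9-C5 (bond order 0.08), 2.34 Å for S6-C8 (0.56).

Where, then, does the transition state lie? The transition state comes at 51% of the stretch of the path in which the bonds change. The blind forecast that the transition state would be central holds: the two forming and breaking bonds have made 51% of their change in bond order at the transition state, on average: by that measure (under 40% early, over 60% late) it is central; where it lies on the way, in per cent of the stretch, is another measure.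

Do S6-C8 and N9-C5 change together, or one after the other? The blind forecast that S6-C8 would change before N9-C5 along the path holds: along the path S6-C8 changes before N9-C5. S6-C8 has made half of its change by 32% of the stretch of the path in which the bonds change, and N9-C5 has made half of its change by 64% of that stretch.

How many stages does the path have? The blind forecast that the path would run in one stage holds: the path runs in one stage.

How high is the climb? The calculation gives a 23.4 kcal/mol barrier in electronic energy above the minimum at the reactant end of the path at ωB97M-V/def2-TZVP//B3LYP-D3(BJ)/def2-SVP in the gas phase. Beside it stands a 15.0 kcal/mol barrier in electronic energy above the minimum at the reactant end of the path at B3LYP-D3(BJ)/def2-SVP in the gas phase. The blind forecast of 25.0 kcal/mol for the barrier in electronic energy above the minimum at the reactant end of the path at B3LYP-D3(BJ)/def2-SVP in the gas phase came out 10.0 kcal/mol too high.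

And what remains of S6-C8 once N9-C5 has closed, at the far side of the stretch? The point at 98% of the stretch of the path in which the bonds change has an electronic energy at B3LYP-D3(BJ)/def2-SVP in the gas phase of 0.4 kcal/mol below the minimum at the reactant end of the path, with 1.51 Å for N9-C5 (bond order 0.88), 3.25 Å for S6-C8 (0.02). The path goes on beyond the point at 98% of that stretch: the energy there is still 8.3 kcal/mol above the minimum at the product end of the path. That leaves a reaction energy of -8.7 kcal/mol in electronic energy between the minima at the two ends of the path at B3LYP-D3(BJ)/def2-SVP in the gas phase. This step's reaction energy is better taken from ωB97M-V/def2-TZVP, which on the same geometries gives -1.7 kcal/mol.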